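Both sides of each step carry the same bonds: every atom keeps its partners, and the drawing of the start serves for the end as well. The first case is `C[c:3]1ccc(C(=O)NC2CC2)c[c:5]1[NH:4][C:7]([c:2]1sc(-c2ccc(C#N)cc2)c[cH:8]1)=[O:6]`, molecule A, in which a benzene ring bearing a methyl group on C3 reaches the amide nitrogen N4 through C5, while the carbonyl carbon C7 carries a thiophene ring through C2. The second is `O=C1CCc2c[c:14]([NH:12][C:13](=[O:9])[C:10](F)(F)F)c(Sc3ccc(F)cc3F)cc21`, molecule B, in which N12 stands on C14 of a benzene ring fused to a cyclopentanone ring, while the carbonyl carbon C13 carries a trifluoromethyl group through C10. Each shows a rotation about the carbon-nitrogen bond of an N-aryl amide. At the moving part the drawings are alike: each nitrogen holds a hydrogen, a ring carbon and a carbonyl carbon, and each ring carbon on nitrogen has a substituted neighbour. The neural network potential OrbMol v2 gave energies and geometries alike. The groups flanking the axis part ways: the acyl side is a sulfur-containing aromatic ring in molecule A and a fluorinated carbon in molecule B, and the neighbouring substituent is a methyl group in molecule A and a sulfur-linked phenyl ring in molecule B. The molecules differ in more than the groups next to the axis. Away from the axis, molecule A carries a cyclopropyl amide on its benzene ring and a cyanophenyl group on its thiophene ring, whereas molecule B carries a ketone in its fused ring and fluorine atoms on the phenyl ring beyond sulfur.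

Molecule A is taken first. Read electronic energy, gas phase, counted from the first minimum. Its path crosses a saddle point 11.6 kcal/mol above the start for molecule A. One starting conformer of each molecule was followed. Counted from the start, the final form of molecule A is 1.5 kcal/mol higher, leaving 10.1 kcal/mol for the reverse step of molecule A. The step itself is an exchange of partners about the axis. The side of O6 of molecule A is held by C5 in the form it leaves and by H4 in the form it reaches. A pair of torsions follows that exchange. The dihedral angle O6-C7-N4-H4 of molecule A goes from about -160° in the form it leaves to 72° at the transition state and to about 5° in the form it reaches. In the form it leaves the torsion O6-C7-N4-C5 of molecule A is about -5°, at the transition state -59°, in the form it reaches about -160°. The bond being turned is read next. C7-N4 of molecule A moves from 1.37 Å through 1.45 Å at the transition state to 1.37 Å. The surroundings of nitrogen come after it. The total of the bond angles around N4 of molecule A is 356° in the form it leaves, about 340° at the transition state and 358° in the form it reaches. At the transition state both groups on N4 of molecule A lean toward O6, one on each face of the carbonyl plane. The thiophene side takes part too. C7-C2 of molecule A reads 1.46 Å at the transition state, against 1.49 Å in the form it leaves and 1.49 Å in the form it reaches. The departure from flat about C7-C2 of molecule A reads about 5° at the transition state, against about 10° in the form it leaves and about 20° in the form it reaches. The group joined through C5-N4 of molecule A turns as well, and the twist about C5-N4 (zero when flat) of molecule A goes from about 65° in the form it leaves to about 30° at the transition state and to about 45° in the form it reaches.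

The potential was fitted to reproduce ωB97M-V/def2-TZVPD. Molecule B is read the same way. Its path requires a climb of 17.6 kcal/mol to the saddle point for molecule B. The second minimum of molecule B sits 6.6 kcal/mol above the first. The side of O9 of molecule B is held by C14 in the form it leaves and by H12 in the form it reaches. C13-N12 of molecule B is 1.35 Å in the form it leaves, 1.42 Å at the transition state and 1.36 Å in the form it reaches. The motion extends to both ends of the amide: C14-N12 of molecule B turns as well on the way, and the group joined through C13-C10 of molecule B turns as well. One saddle point was located for each molecule, and no further one was sought. Each case rests on its own path between its own pair of minima, and the comparison is made from saddle point to start. The barrier of molecule B is 6.0 kcal/mol higher than that of molecule A.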